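`C[C:2]([CH:6]=[CH2:5])=[CH2:3].O=[N+]([O-])[C:9]#[C:8]C(F)(F)F>>C[C:2]1=[CH:6][CH2:5][C:8](C(F)(F)F)=[C:9]([N+](=O)[O-])[CH2:3]1`

`c1ccc([C:2]([CH:6]=[CH2:5])=[CH2:3])cc1.O=[N+]([O-])[C:9]#[C:8]C(F)(F)F>>O=[N+]([O-])[C:9]1=[C:8](C(F)(F)F)[CH2:5][CH:6]=[C:2](c2ccccc2)[CH2:3]1`

Each of the two reactions drawn here, read from left to right, is a Diels-Alder reaction with an alkyne as the dienophile.

The single change between the two structures: the group on C2 is a methyl group in the methyl member and a phenyl group in the phenyl member. Everything else in the drawings is identical. The diene runs C3, C2, C6, C5, with double bonds drawn at C2-C3 and C5-C6, and its two ends, C3 and C5, are methylene carbons. The partner is the same alkyne in both members: triple bond C8-C9, a nitro group on C9, a trifluoromethyl group on C8.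

Two bonds form, C5-C8 and C3-C9, each joining a diene end to an alkyne carbon. No bond breaks outright. C2-C3 drops to a single bond, C5-C6 drops to a single bond, C6-C2 rises to a double bond, and C8-C9 goes from triple to double.

Where the varied group sits: on C2, an inner carbon of the diene. C2 gets no new bond to the alkyne, though its bonds to C3 and C6 change order. It stands directly next to C3, one of the atoms with a forming bond, and two bonds away from C5.

Each product is a six-membered carbon ring, running C2, C6, C5, C8, C9, C3, with double bonds at C2-C6 and C8-C9 and methylene carbons at C3 and C5. The nitro group stays on C9, the trifluoromethyl group on C8, and the methyl or phenyl group on C2.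

No structure is optimised anew for either level: the geometries are those of B3LYP-D3(BJ)/def2-SVP; a barrier means, for both members, the height above the separated molecules; at 1.0 kcal/mol or less a gap counts as too close to call; the barriers are given in electronic energy, in the gas phase.

At M06-2X/def2-TZVP one finds a barrier of 7.9 kcal/mol for the methyl member and of 6.1 kcal/mol for the phenyl member: the phenyl member has the lower barrier, by 1.8 kcal/mol.

For the methyl member the barrier at ωB97M-V/def2-TZVP is 8.1 kcal/mol, for the phenyl member it is 6.3 kcal/mol: the phenyl member has the lower barrier, by 1.8 kcal/mol.

Going from M06-2X/def2-TZVP to ωB97M-V/def2-TZVP, the barrier of the methyl member moves by +0.2 kcal/mol, that of the phenyl member by +0.2 kcal/mol: taken as the phenyl member's barrier less the methyl member's, the gap is -1.8 kcal/mol before the change and after, the same to the tenth.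

Taking the counted pairs of the class together, 248 pairs of 278 reactions, a single barrier moves by a median of 0.4 kcal/mol, the gap of a pair by a median of 0.2 kcal/mol, signs left aside; eight of ten gaps stay within 0.4 kcal/mol; taken over the 150 pairs whose gap is called at M06-2X/def2-TZVP: the same order at ωB97M-V/def2-TZVP in 142, the other order in none, too close to call in 8; this pair is among those counted.

With a further pair of the class in view, the gap at M06-2X/def2-TZVP stands for the gap at ωB97M-V/def2-TZVP, give or take 0.4 kcal/mol in eight cases of ten; a barrier by itself moves by 0.4 kcal/mol in the median, at least twice as far as a gap (0.2 kcal/mol); the 0.4 kcal/mol comes from the spread of the gaps' moves and says nothing of the error of either level.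

With 0.0 kcal/mol, the move of this pair's gap lies within the allowance of 0.4 kcal/mol; the order of the two holds, with the phenyl member the lower at M06-2X/def2-TZVP as at ωB97M-V/def2-TZVP.

How often such an estimate holds was counted on some computed cases of the class; for further cases it may hold less often.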